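Notes on one ring closure. Start with `[CH2:9]=[CH:4]C(=[OH+])[C:5](=[CH2:3])F`: the central carbon carries the protonated oxygen, and it has a neighbour on each side. On one side sits C4, the inner carbon of a plain vinyl group ending in the methylene C9. On the other sits C5, which bears the fluorine and a double bond to the methylene C3. The two methylene ends are C3 and C9, and C9-C3 is the new bond that forms. C9-C4 drops to a single bond, and C5-C3 and the carbon-oxygen bond drop to single bonds as well, while the bond from the central carbon to C5 rises to a double bond. The product is `OC1=C(F)CC[CH+]1`, a five-membered ring that keeps the hydroxyl group.

The forecaster reasoned that trading a pi bond for a new carbon-carbon single bond should make the closure run downhill. The forecaster argued that a fluorine lone pair should stabilise the cation at C5 in the product more than in the reactant, and that this should lower the barrier. It also expected a twist from an extended form into a bent one to add to the barrier. The forecaster judged that the closure should be clearly downhill, over a barrier kept in check by the fluorine.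

One saddle point can carry several barrier numbers, all correct, so fix the convention before quoting any. For everything below, what follows is electronic energy at ωB97M-V/def2-TZVP on geometries from B3LYP-D3(BJ)/def2-SVP in the gas phase wherever nothing else is named, with each barrier counted from the reactant at its lowest located minimum. In the calculation the closure runs over a barrier of 20.3 kcal/mol in electronic energy above the reactant at its lowest located minimum at ωB97M-V/def2-TZVP//B3LYP-D3(BJ)/def2-SVP in the gas phase. On the height of the climb, the blind forecast of 14.0 kcal/mol for the barrier in electronic energy above the reactant at its lowest located minimum at ωB97M-V/def2-TZVP//B3LYP-D3(BJ)/def2-SVP in the gas phase was 6.3 kcal/mol too low. Comparing the two ends of the step, the calculation arrives at a reaction energy in electronic energy between the separate, relaxed molecules of the two sides at ωB97M-V/def2-TZVP//B3LYP-D3(BJ)/def2-SVP in the gas phase that comes to -11.2 kcal/mol. The blind forecast of -13.0 kcal/mol for the reaction energy in electronic energy between the separate, relaxed molecules of the two sides at ωB97M-V/def2-TZVP//B3LYP-D3(BJ)/def2-SVP in the gas phase was 1.8 kcal/mol too low, which counts as a hit.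

Next question: how much does the barrier depend on the method? Keeping the structures of the saddle point and of the minima on both sides as B3LYP-D3(BJ)/def2-SVP gave them, the barrier in electronic energy above the reactant at its lowest located minimum in the gas phase is 21.5 kcal/mol at B3LYP-D3(BJ)/def2-SVP, 21.1 kcal/mol at M06-2X/6-311+G(d,p), 17.6 kcal/mol at PBE0-D3(BJ)/def2-TZVP, 20.8 kcal/mol at ωB97X-D/6-311+G(d,p) and 20.3 kcal/mol at ωB97M-V/def2-TZVP. Now the shifts, one level at a time. Set against B3LYP-D3(BJ)/def2-SVP, M06-2X/6-311+G(d,p)//B3LYP-D3(BJ)/def2-SVP moves the barrier, counted from the reactant at its lowest located minimum, by 0.4 kcal/mol, which counts as about the same, both in electronic energy in the gas phase. Next in line, set against B3LYP-D3(BJ)/def2-SVP, PBE0-D3(BJ)/def2-TZVP//B3LYP-D3(BJ)/def2-SVP lowers the barrier, counted from the reactant at its lowest located minimum, by 3.9 kcal/mol, both in electronic energy in the gas phase. And for the third, set against B3LYP-D3(BJ)/def2-SVP, ωB97X-D/6-311+G(d,p)//B3LYP-D3(BJ)/def2-SVP moves the barrier, counted from the reactant at its lowest located minimum, by 0.7 kcal/mol, which counts as about the same, both in electronic energy in the gas phase.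

The last thing to vary is the surroundings, with four settings to go through. Going from the gas phase to a conductor-like polarizable continuum model of toluene at B3LYP-D3(BJ)/def2-SVP, in electronic energy, lowers the barrier, counted from the reactant at its lowest located minimum, by 1.4 kcal/mol. With the other model of that solvent, going from the gas phase to the SMD (solvation model based on density) continuum model of toluene at B3LYP-D3(BJ)/def2-SVP, in electronic energy, lowers the barrier, counted from the reactant at its lowest located minimum, by 2.2 kcal/mol. The second solvent gets the same two treatments, and here going from the gas phase to a conductor-like polarizable continuum model of acetonitrile at B3LYP-D3(BJ)/def2-SVP, in electronic energy, lowers the barrier, counted from the reactant at its lowest located minimum, by 2.4 kcal/mol. To finish the set, going from the gas phase to the SMD (solvation model based on density) continuum model of acetonitrile at B3LYP-D3(BJ)/def2-SVP, in electronic energy, lowers the barrier, counted from the reactant at its lowest located minimum, by 3.7 kcal/mol.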